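`N[c:9]1[cH:6][n:4][nH][c:8]1N`

An amino group sits on C8, a second one on the neighbouring C9, and a hydrogen on C6: `N[c:9]1[cH:6][n:4][nH][c:8]1N>>N[C:9]1=[CH:6][N:4]2N[C@@:8]21N`. A class here gathers steps in which the same bonds change; in this step a carbon-nitrogen bond forms, an aromatic carbon-carbon bond becomes a double bond, an aromatic carbon-carbon bond becomes a single bond, two aromatic carbon-nitrogen bonds become single bonds and an aromatic nitrogen-nitrogen bond becomes a single bond; its fellow members are steps that start from one molecule, from two public data sets, recomputed here. The sorting looks at the changing bonds and at which of them share an atom, at nothing beyond in the molecule; the members hold up to 10 non-hydrogen atoms. The reactant is a neutral pyrazole, its five-membered ring running from C9 to C6, on to N4, through a nitrogen that carries a hydrogen, then to C8 and back to C9. N4 carries no hydrogen and has no bond to C8; the hydrogen-bearing nitrogen lies between those two atoms. The product is a neutral isomer of the reactant. In this step C8-N4 forms, straight across the ring. C8-C9 drops to a single bond, C6-N4 drops to a single bond, and C9-C6 rises to a double bond. The product has a three-membered ring closed on the hydrogen-bearing nitrogen and a four-membered ring holding the new carbon-carbon double bond, and the two rings share the new carbon-nitrogen bond. C8 now bears four single bonds, to N4, C9, its amino group and the hydrogen-bearing nitrogen, and it is a stereocentre as drawn. N4 now bears three single bonds, to C8, C6 and that same nitrogen. Both barriers count from the minimum at the reactant end of the path, at B3LYP-D3(BJ)/def2-SVP in the gas phase, with geometries and harmonic frequencies of that level; in this class one molecule passes through the saddle point. The zero-point energy is the vibrational energy left at absolute zero; the saddle point's share less the starting point's is added to the electronic barrier. This step's barrier goes from 94.7 kcal/mol in electronic energy to 91.9 kcal/mol with zero-point energy: by -2.8 kcal/mol. Among 54 steps of this class the correction runs from -3.4 kcal/mol to -2.2 kcal/mol in four cases of five, with -2.9 kcal/mol as its median; the step told here lies inside that range. With 2.9 kcal/mol taken off, the electronic barrier met the barrier with zero-point energy within 0.7 kcal/mol in at least four of five counted steps; the same serves for a further step of the class. The rule's answer for this step is 91.8 kcal/mol, the calculated barrier 91.9 kcal/mol; they part by 0.1 kcal/mol: inside the margin.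

How often such an estimate holds was counted on some computed cases of the class; for further cases it may hold less often.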